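In `C[C:5]#[N+:6][S-:8].C[C:3](c1ncco1)=[O:1]>>C[C:5]1=[N:6][S:8][O:1][C@:3]1(C)c1ncco1` two bonds have to be made, C5-C3 and S8-O1, and none has to be broken outright.

The step drawn here, read from left to right, is a 1,3-dipolar cycloaddition of a nitrile sulfide to a carbonyl group.

This way round is one of two ways in which these two partners could add; calculation alone does not settle which way such partners take in an experiment.

The nitrile sulfide `C[C:5]#[N+:6][S-:8]` carries a methyl group on C5. C5 is joined to N6 by a triple bond, and N6 is joined to S8, with a positive formal charge on N6 and a negative one on S8. The ketone `C[C:3](=[O:1])c1ncco1` has its carbonyl carbon C3 joined to O1 by a double bond. C3 also bears a methyl group and an oxazole ring, attached through the ring carbon that lies between the ring's oxygen and nitrogen. In the product `C[C:5]1=[N:6][S:8][O:1][C@:3]1(C)c1ncco1` a ring of five atoms runs C3, C5, N6, S8, O1 and back to C3. C3-O1 drops to a single bond. C5-N6, triple in the nitrile sulfide, is drawn as a double bond in the product. The formal charges on N6 and S8 are gone from the product as drawn. C3 now has four different groups on it, O1, C5, a methyl group and the oxazole ring, and it is drawn as a stereocentre of one definite hand.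

A barrier is counted from the separated molecules; all barriers rest on electronic energies from B3LYP-D3(BJ)/def2-SVP; no structure was relaxed in a solvent model: each such model acts on the gas-phase geometries as they are.

This step's barrier stands at 14.7 kcal/mol in the gas phase and at 20.5 kcal/mol in a conductor-like polarizable continuum model of acetonitrile: a change of +5.8 kcal/mol.

In the class as counted, 49 steps, the barrier shifts by a median of +3.8 kcal/mol, in eight of ten steps by +2.1 kcal/mol to +5.4 kcal/mol; this step is not one of the counted; it lies above that span; most steps with a note of their own were left out of such counts, and so was this one.

If a further step of this class is in question, add 3.8 kcal/mol to the value in the gas phase, and the result estimates that step's barrier in the conductor-like model of acetonitrile; that estimate has a margin of 1.7 kcal/mol (so far does the span reach from its median); no error of a continuum model is in that margin, only the spread of the shift.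

On the present step 14.7 kcal/mol plus 3.8 kcal/mol comes out at 18.5 kcal/mol; computed in the conductor-like model of acetonitrile, the barrier is 20.5 kcal/mol, a distance of 2.0 kcal/mol, outside the margin; had nothing been added, 5.8 kcal/mol would lie between the two.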